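Start with the drawing. The step is `C[N:2]1[CH2:8][CH2:5][C:1]1=O>>C[N:2]=[C:1]=O.[CH2:8]=[CH2:5]`. The molecule on the left holds a ring of four atoms, and everything that changes lies in that ring. N2 carries a methyl group, and that group stays on it. C1 is the carbonyl carbon, bonded to N2 and to C5, and it keeps its oxygen. C5 and C8 are two methylene groups, with C8 attached to N2. I look at the right side now. N2 and C1 are doubly bonded there, in `C[N:2]=[C:1]=O`. C5 and C8 have left as `[CH2:8]=[CH2:5]`. Two bonds break: C5-C1 and C8-N2. C5-C8 rises to a double bond. N2-C1 rises to a double bond as well. As drawn, from left to right, this step is a [2+2] cycloreversion of a beta-lactam to an alkene and an isocyanate.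

Now the questions. How high is the saddle point between these two sides? Where do I start counting from? And what happens to the figure when I keep the structures and change the method?

I need a convention before any energy. The level is ωB97M-V/def2-TZVP//B3LYP-D3(BJ)/def2-SVP in the gas phase and the energies are given in electronic energy, unless something else is named; a barrier is counted from the reactant at its lowest located minimum. On that count, the step has a 60.7 kcal/mol barrier in electronic energy above the reactant at its lowest located minimum at ωB97M-V/def2-TZVP//B3LYP-D3(BJ)/def2-SVP in the gas phase.

Next comes the zero. There is one reactant here, so I have one molecule to start from. The minimum at the reactant end of the path is a starting point of its own. Counted from that point, the step has a 60.7 kcal/mol barrier in electronic energy above the minimum at the reactant end of the path at ωB97M-V/def2-TZVP//B3LYP-D3(BJ)/def2-SVP in the gas phase.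

Now I turn to the method. Keeping the structures of the saddle point and of the minima on both sides as B3LYP-D3(BJ)/def2-SVP gave them, the barrier in electronic energy above the reactant at its lowest located minimum in the gas phase is 59.0 kcal/mol at B3LYP-D3(BJ)/def2-SVP, 60.9 kcal/mol at M06-2X/6-311+G(d,p), 60.9 kcal/mol at M06-2X/def2-TZVP and 60.7 kcal/mol at ωB97M-V/def2-TZVP. How far does the barrier move from the level that supplied the geometries? I take the two comparisons one at a time. In electronic energy in the gas phase, the change from B3LYP-D3(BJ)/def2-SVP to M06-2X/6-311+G(d,p)//B3LYP-D3(BJ)/def2-SVP raises the barrier, counted from the reactant at its lowest located minimum, by 1.9 kcal/mol. I move on to the other pairing. In electronic energy in the gas phase, the change from B3LYP-D3(BJ)/def2-SVP to M06-2X/def2-TZVP//B3LYP-D3(BJ)/def2-SVP raises the barrier, counted from the reactant at its lowest located minimum, by 1.9 kcal/mol.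

Where does the step lead? I finish with the two ends of the path. The step shows a reaction energy of 15.4 kcal/mol in electronic energy between the minima at the two ends of the path at B3LYP-D3(BJ)/def2-SVP in the gas phase. The path has a reaction energy of 16.1 kcal/mol in electronic energy between the minima at the two ends of the path at ωB97M-V/def2-TZVP//B3LYP-D3(BJ)/def2-SVP in the gas phase.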